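`C1CC12[CH:1]=[CH:3][CH:6]=[CH:9]2.C[C:8](c1ccccc1)=[S:2]>>C[C@@:8]1(c2ccccc2)[C@H:1]2C3(CC3)[C@H:9]([CH:6]=[CH:3]2)[S:2]1`

`C1CC12[CH:1]=[CH:3][CH:6]=[CH:9]2.C[C:8](C1CC1)=[S:2]>>C[C@@:8]1(C2CC2)[C@H:1]2C3(CC3)[C@H:9]([CH:6]=[CH:3]2)[S:2]1`

Each of the two reactions drawn here, read from left to right, is a hetero-Diels-Alder reaction of a diene with a thiocarbonyl compound.

The phenyl member and the cyclopropyl member differ in one group: C8 of the thiocarbonyl compound carries a phenyl ring in the phenyl member and a cyclopropyl ring in the cyclopropyl member. This group is attached directly to C8, an atom that acquires a bond in the reaction. The methyl group on C8 and the rest of the drawing are common to both members.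

In each member the thiocarbonyl compound is a thioketone, with a double bond between C8 and S2. The diene is the same in both: a five-membered carbon ring with double bonds at C1-C3 and C6-C9, joined through C3-C6. Its fifth ring atom links C1 and C9 and is a spiro carbon, shared with a cyclopropane ring.

Two bonds form, C1-C8 and C9-S2, and none breaks as drawn. C1-C3 drops to a single bond, C6-C9 drops to a single bond, C8-S2 drops to a single bond, and C3-C6 rises to a double bond.

Each product is a bridged bicycle with C1 and C9 as bridgeheads. Three bridges link them: C8 with S2, C3 with C6, and the spiro carbon, which keeps its cyclopropane ring. The ring of six atoms runs through C1, C8, S2, C9, C6 and C3. In the product, C8 is a saturated carbon bonded to C1, S2, the methyl group and the group that varies.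

A barrier means, for both members, the height above the separated molecules; the energies in both media rest on the geometries optimised in the gas phase; the numbers compared are electronic energies at B3LYP-D3(BJ)/def2-SVP; at 1.0 kcal/mol or less a gap counts as too close to call.

For the phenyl member the barrier in the gas phase is 5.7 kcal/mol, for the cyclopropyl member it is 8.2 kcal/mol; the gap is 2.5 kcal/mol, and the lower barrier is the phenyl member's.

The phenyl member's barrier stands at 6.3 kcal/mol and the cyclopropyl member's at 8.9 kcal/mol in a conductor-like polarizable continuum model of toluene: the two lie 2.6 kcal/mol apart, and the phenyl member has the lower barrier.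

The barriers move by +0.6 kcal/mol for the phenyl member and by +0.7 kcal/mol for the cyclopropyl member between the gas phase and the conductor-like model of toluene; taken as the cyclopropyl member's barrier less the phenyl member's, the gap is +2.5 kcal/mol in the gas phase and +2.6 kcal/mol in the conductor-like model of toluene, a move of 0.1 kcal/mol.

Across 80 counted pairs of 107 reactions in this class, a single barrier moves by a median of 0.4 kcal/mol, the gap of a pair by a median of 0.2 kcal/mol, signs left aside; eight of ten gaps stay within 0.4 kcal/mol; 57 of the pairs have a gap that is called in the gas phase: in the conductor-like model of toluene the order is kept in 57 of these, turned round in none and too close to call in none; this pair is one of those counted.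

Turning to a further pair of the class, the estimate of the gap in the conductor-like model of toluene is the gap in the gas phase, to within 0.4 kcal/mol in eight cases of ten; against a gap's 0.2 kcal/mol, a barrier's own median move is 0.4 kcal/mol: twice as much or more; how true the continuum model is lies outside these numbers.

Worked on this pair: a move of 0.1 kcal/mol, within the allowance of 0.4 kcal/mol; the pair's order holds: the phenyl member has the lower barrier in the gas phase and in the conductor-like model of toluene.

How often such an estimate holds was counted on some computed cases of the class; for further cases it may hold less often.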